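The forecaster saw the two structures, the bonds that change, the level and the medium, and no number from the calculation. The step as drawn is `C/[CH:2]=[N:1]\[C:8](N)(O)[NH:7]C>>C[CH:2](/[N:1]=[C:8](\N)O)[NH:7]C`. In the reactant C8 carries an amino group, a hydroxyl group, N7 with its methyl group, and N1, while N1 is double-bonded to C2, which bears a methyl group and a hydrogen. In the product N7 sits on C2 and N1 is double-bonded to C8, which keeps its amino and hydroxyl groups. So N7-C2 forms, C8-N7 breaks, C2-N1 drops to a single bond and C8-N1 rises to a double bond. N1 bridges the two carbons, so N7 has to cross from one to the other, and C2, N1, C8 and N7 make a ring of four atoms at the transition state.

The forecaster pictured N7 as a nucleophile within the molecule, with C2 as a reasonable acceptor for its lone pair. It reasoned that the amino and hydroxyl groups on C8 would push into that carbon as N7 left, and that N1 would take up the electron density from its weakening bond to C2. That help should ease the departure, but the forecaster judged the ring of four atoms costly with N7 bound to two carbons at once. It reasoned that an uncatalysed shift of this kind would still be hard to drive. Both partial bonds should be stretched and alike, with C8-N7 a little shorter than N7-C2. The forecaster concluded that the transition state would be central.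

Now the energies. What follows is electronic energy at ωB97M-V/def2-TZVP on geometries from B3LYP-D3(BJ)/def2-SVP in the gas phase wherever nothing else is named, with each barrier counted from the minimum at the reactant end of the path. On the geometries optimised at B3LYP-D3(BJ)/def2-SVP, the saddle point's and those of the minima on both sides, the barrier in electronic energy above the minimum at the reactant end of the path in the gas phase comes to 45.6 kcal/mol at B3LYP-D3(BJ)/def2-SVP, 47.0 kcal/mol at M06-2X/def2-TZVP and 45.6 kcal/mol at ωB97M-V/def2-TZVP. The blind forecast of 38.0 kcal/mol for the barrier in electronic energy above the minimum at the reactant end of the path at ωB97M-V/def2-TZVP//B3LYP-D3(BJ)/def2-SVP in the gas phase lies 7.6 kcal/mol under the calculated value. The whole step carries a reaction energy in electronic energy between the minima at the two ends of the path at ωB97M-V/def2-TZVP//B3LYP-D3(BJ)/def2-SVP in the gas phase that comes to -16.7 kcal/mol.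

Next comes the geometry at the top of the climb. The optimised saddle point has a single imaginary frequency of 524i cm-1. N7-C2 makes up 97% of the stretching of the two forming and breaking bonds in the imaginary mode, and C8-N7 makes up 3% of the stretching of the two forming and breaking bonds in the imaginary mode. Take the bond that has to go. The path opens with C8-N7 measuring 1.45 Å at the reactant end of the path and comes to C8-N7 measuring 1.59 Å at the transition state. The forecast of 1.92 Å for C8-N7 is 0.33 Å longer than the calculated value. The incoming nitrogen closes the other side of the ring. The path ends with N7-C2 measuring 1.48 Å at the product end of the path, and its transition state has N7-C2 measuring 1.88 Å at the transition state. The forecast of 2.02 Å for N7-C2 is 0.14 Å longer than the calculated value and counts as a hit.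

The remaining question is how far each bond has come. Here by bond order is meant the Wiberg bond order in the IAO basis, by charge the IAO charge, at B3LYP-D3(BJ)/def2-SVP. The two bonds to N7 show a bond order of 0.53 for N7-C2 at the transition state and a bond order of 0.79 for C8-N7. The two bonds to N1 carry a bond order of 1.33 for C2-N1 and a bond order of 1.10 for C8-N1. N7-C2 stands at 54% of its change in bond order, and C8-N7 stands at 20% of its change in bond order. The two forming and breaking bonds have made 37% of their change in bond order on average, with a synchronicity of 0.55 at the transition state. The blind forecast that the transition state would be central does not hold: the transition state is early.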